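`COC(=O)OC[C:4](C)=[O+:8][BH3-:5]`

Note to self, reading the drawing: C4 is a carbonyl carbon with a methyl group and a methylene group on it, the methylene group carries the oxygen of a methyl carbonate, and O8, the carbonyl oxygen, is bound to B5, which has three hydrogens: `COC(=O)OC[C:4](C)=[O+:8][BH3-:5]>>COC(=O)OC[C@H:4](C)[O:8][BH2:5]`. As drawn, from left to right, this step is a hydride shift from boron to carbon in the Lewis adduct of a borane and a carbonyl compound.

One molecule on the left, one on the right, and nothing else enters. Take the left side piece by piece. The drawing puts a formal plus charge on O8 and a formal minus charge on B5, and the molecule as a whole is neutral. C4 has three neighbours: O8 through a double bond, the methyl carbon and the methylene carbon. C4 bears no hydrogen. B5 has four neighbours, O8 and its three hydrogens, and H5 is one of those hydrogens. The other two hydrogens on B5 appear unchanged on the right. The carbonate carbon is joined to the methylene carbon through one oxygen, and it has its own carbonyl oxygen and a methoxy group. None of the carbonate atoms carries a label, and the whole group is drawn unchanged on both sides.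

Now the changes, as drawn. H5-C4 forms. B5-H5 breaks. C4-O8 drops to a single bond. O8 is bound to B5 on both sides of the arrow.

What is new on the right: C4 bears the former H5, O8, the methyl group and the methylene group, four different groups, and the drawing gives it a defined configuration. O8 links C4 to B5 through two single bonds, B5 bears two hydrogens, and the formal charges are gone.

Counted from the reactant at its lowest located minimum; in this class one molecule passes through the saddle point; all at B3LYP-D3(BJ)/def2-SVP in the gas phase, the geometries and harmonic frequencies too. Vibrations keep half a quantum each even at absolute zero: the zero-point energy; its change on the way to the saddle point goes into the barrier. The barrier goes from 16.6 kcal/mol in electronic energy to 15.5 kcal/mol with zero-point energy: by -1.1 kcal/mol. Four in five of 177 counted reactions of the class show a correction from -1.2 kcal/mol to -0.7 kcal/mol, median -0.9 kcal/mol. Taking 0.9 kcal/mol off the electronic barrier of each of these reactions gave the one with zero-point energy to within 0.3 kcal/mol in at least four cases in five: the margin to keep. For this reaction the median correction gives 15.7 kcal/mol, the computed barrier 15.5 kcal/mol: a gap of 0.2 kcal/mol, inside the margin.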